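Which bonds have to be made and broken on the way across `CC(=O)c1ccc([C:3]#[N+:1][N-:9][C:2](C)=[CH2:7])cc1>>CC(=O)c1ccc([C:3]2=[N:1][N:9]=[C:2](C)[CH2:7]2)cc1`? As drawn, from left to right, this step is a 1,5-electrocyclisation of an N-vinyl nitrile imine.

What do you have on the left? You have an open chain with formal charges, a plus on N1 and a minus on N9. C3 is tied to N1 by a triple bond, N9 is tied to C2 by a single bond, and C2 is tied to C7 by a double bond. C7 is the chain's methylene end, carrying two hydrogens.

What do you have on the right? You have a neutral molecule with a five-membered ring, and two neighbouring nitrogens stand in that ring. Its members are C3, N1, N9, C2 and C7.

Which bond is new? C3-C7 forms, and that is the link that closes the ring. Which bonds are gone? No pair of bonded atoms comes apart as drawn; what you lose are multiple bonds. C3-N1 drops from a triple to a double bond. C2-C7 drops to a single bond. N9-C2 rises to a double bond. Where are the two formal charges on the right? You will find neither of them there.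

And what sits at the reacting atoms? C3 carries a benzene ring, with an acetyl group in the para position of that ring. C2 carries a methyl group.

Throughout this class one molecule becomes another; a reaction energy here is the product side's energy less the reactant side's, taken between the reactant and the product, each at its lowest located minimum; a single level serves throughout, B3LYP-D3(BJ)/def2-SVP in the gas phase, for geometries and harmonic frequencies too; 298.15 K, every species an ideal gas at 1 atm. This step's reaction energy is -40.1 kcal/mol in electronic energy and -36.6 kcal/mol in free energy: a correction of +3.5 kcal/mol. This correction is made of +0.7 kcal/mol in zero-point energy and thermal enthalpy and +2.8 kcal/mol in the entropy term. Leaving the class aside and counting all 14,077 computed steps in which one molecule becomes another, none larger than 26 non-hydrogen atoms, the correction has a median of 0.0 kcal/mol, and four in five lie between -1.7 kcal/mol and +2.8 kcal/mol; so a step of no known class is estimated by its electronic reaction energy unchanged, with 2.8 kcal/mol as the margin. For the 133 steps counted in this class alone the correction has a median of +3.5 kcal/mol and spans +2.4 kcal/mol to +4.0 kcal/mol in four cases of five; the step told here stands inside that range. On a further step of the class the estimate of the reaction energy in free energy is its electronic reaction energy plus 3.5 kcal/mol, give or take 1.1 kcal/mol, as far as that range reaches from the median; what the margin covers is the correction's spread, not the error of a reaction energy. This step by the coarser rule: -40.1 kcal/mol unchanged, against -36.6 kcal/mol from the calculation, a gap of 3.5 kcal/mol, outside that rule's margin of 2.8 kcal/mol. With the class's median, -40.1 kcal/mol plus 3.5 kcal/mol, the estimate for this step, -36.6 kcal/mol, meets the computed value to the tenth; on this step the class's rule is the closer of the two. With the geometries unchanged, a better level, ωB97M-V/def2-TZVP, gives this step an electronic reaction energy of -52.0 kcal/mol.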